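What happens to this adduct of an allylborane with an imine, bond by bond, as the allyl group moves?

Let us start from the drawing and read it slowly: `N#Cc1ccc(C[N+:3]([B-:9](F)(F)[CH2:5][CH:2]=[CH2:1])=[CH2:6])cc1>>N#Cc1ccc(C[N:3]([B:9](F)F)[CH2:6][CH2:1][CH:2]=[CH2:5])cc1`. On the left, N3 carries a formal plus charge and B9 a formal minus charge, and the two are bonded to each other. N3 also bears a benzyl group with a cyano group at the para position of its ring, and it is doubly bonded to C6, a methylene end. B9 bears two fluorine atoms and the allyl chain: C5 sits on boron, C2 comes next, and C1 is the far methylene end, doubly bonded to C2. On the right, both formal charges are gone. B9 keeps its two fluorine atoms and its bond to N3, C6 now carries C1, and C5 is the methylene end of a double bond to C2.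

As drawn, from left to right, this step is a transfer of the allyl group from boron to the imine carbon within the adduct of an allylborane with an imine, over a ring of six, giving an aminoborane.

Follow the atoms round: C1 to C2, C2 to C5, C5 to B9, B9 to N3, N3 to C6, and from C6 back across the gap to C1. C1-C6 forms and C5-B9 breaks. C2-C5 rises to a double bond, C1-C2 drops to a single bond, and N3-C6 drops to a single bond. At the transition state, the reacting atoms form a ring of six atoms, in the shape of a boat.

Two conventions come next. By bond order is meant the Wiberg bond order in the IAO basis. Unless something else is named, barriers are counted from the minimum at the reactant end of the path and given in electronic energy, in the gas phase, at B3LYP-D3(BJ)/def2-SVP.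

Now walk along the path, watching C1 with C6 and C5 with B9. 4% of the way along the stretch of the path in which the bonds change, the electronic energy at B3LYP-D3(BJ)/def2-SVP in the gas phase lies 3.1 kcal/mol above the minimum at the reactant end of the path; C1-C6 measures 2.74 Å (bond order 0.07), C5-B9 measures 1.67 Å (0.82).

Where does the transition state lie? The transition state is reached at 45% of the stretch of the path in which the bonds change. The climb to that saddle point comes out as a barrier of 10.2 kcal/mol above the minimum at the reactant end of the path, in electronic energy at B3LYP-D3(BJ)/def2-SVP in the gas phase. Beside it stands a barrier of 14.7 kcal/mol above the minimum at the reactant end of the path, in electronic energy at ωB97M-V/def2-TZVP//B3LYP-D3(BJ)/def2-SVP in the gas phase.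

How far have the bond changes come at that saddle point? Judged by how far the bond changes have come at the transition state, 40% on average (under 40% early, over 60% late), the transition state is central; the per cent of the stretch says where it lies on the way, which is another measure.

Do C1-C6 and C5-B9 change one after the other, or as a pair? Along the path C1-C6 and C5-B9 change together. Along the path the bonds change in one stage.

Look once more at C1-C6 and C5-B9. 51% of the way along the stretch of the path in which the bonds change, the electronic energy at B3LYP-D3(BJ)/def2-SVP in the gas phase lies 9.6 kcal/mol above the minimum at the reactant end of the path; C1-C6 measures 2.05 Å (bond order 0.54), C5-B9 measures 1.96 Å (0.46). At 51% of that stretch the path is not yet at its end: the energy there lies 35.7 kcal/mol above the minimum at the product end of the path. The calculation finds a -26.1 kcal/mol reaction energy between the minima at the two ends of the path, in electronic energy at B3LYP-D3(BJ)/def2-SVP in the gas phase.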